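Student: When someone quotes "the barrier" of a step like this one, which number do they mean, and how high is it?

Tutor: Start with the groups on the drawing, `CO[C:5]([CH:7]=[CH2:8])=[CH2:2].COC(=O)[C:4](F)=[CH2:3]>>COC(=O)[C@@:4]1(F)[CH2:8][CH:7]=[C:5](OC)[CH2:2][CH2:3]1`. In the first molecule, C5 carries a methoxy group and stands next to the methylene end C2. C7 links C5 to the other methylene end, C8. In the second molecule, C4 carries a fluorine and an ester group, and C3 is its methylene end. C8-C4 forms, C2-C3 forms, and C7-C5 rises to a double bond, while C2-C5, C7-C8 and C3-C4 drop to single bonds. The drawn product has a six-membered ring.

The step drawn here, read from left to right, is a Diels-Alder reaction.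

Before any energy, let us see what one might expect from these structures. The forecaster reasoned that the methoxy group and the ester group should act as a push-pull pair, which should ease the barrier. It expected the new fluorinated quaternary carbon at C4 to add a little back. The forecaster reasoned that sigma bonds replacing pi bonds should release energy. It expected the fluorine and the ester on one carbon to weaken that gain slightly, and the lost diene conjugation should cost a bit too.

Now we need a convention: unless something else is named, barriers are counted from the separated molecules and given in electronic energy, in the gas phase, at ωB97M-V/def2-TZVP//B3LYP-D3(BJ)/def2-SVP. On that footing, the calculation finds a barrier of 19.3 kcal/mol at ωB97M-V/def2-TZVP//B3LYP-D3(BJ)/def2-SVP in the gas phase, in electronic energy, above the separated molecules. The blind forecast of 18.0 kcal/mol for the barrier in electronic energy above the separated molecules at ωB97M-V/def2-TZVP//B3LYP-D3(BJ)/def2-SVP in the gas phase came out 1.3 kcal/mol too low, which counts as a hit.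

That is one answer to your question, and the same saddle point has others. The first move away from bare electronic energy is to zero-point energy, which yields a barrier of 20.7 kcal/mol at ωB97M-V/def2-TZVP//B3LYP-D3(BJ)/def2-SVP in the gas phase, in electronic energy with zero-point energy, above the separated molecules. Enthalpy comes next and gives a barrier of 20.1 kcal/mol at ωB97M-V/def2-TZVP//B3LYP-D3(BJ)/def2-SVP in the gas phase, in enthalpy, above the separated molecules. Free energy then shows a barrier of 34.4 kcal/mol at ωB97M-V/def2-TZVP//B3LYP-D3(BJ)/def2-SVP in the gas phase, in free energy (harmonic, 1 atm), above the separated molecules.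

The soft vibrations can be treated another way. The treatment of low modes after Grimme places each vibration's entropy between that of a harmonic oscillator and that of a free rotor, the softer the vibration the closer to the rotor, while zero-point energy and enthalpy stay harmonic. With that treatment, the calculation arrives at a barrier of 34.8 kcal/mol at ωB97M-V/def2-TZVP//B3LYP-D3(BJ)/def2-SVP in the gas phase, in free energy (low modes after Grimme, 1 atm), above the separated molecules.

The standard state is the remaining choice. The harmonic treatment then gives a barrier of 32.5 kcal/mol at ωB97M-V/def2-TZVP//B3LYP-D3(BJ)/def2-SVP in the gas phase, in free energy (harmonic, 1 M), above the separated molecules. The treatment of low modes gives a barrier of 32.9 kcal/mol at ωB97M-V/def2-TZVP//B3LYP-D3(BJ)/def2-SVP in the gas phase, in free energy (low modes after Grimme, 1 M), above the separated molecules.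

Now keep the geometries and change only the level. The barrier in electronic energy above the separated molecules in the gas phase, always with the saddle point and the minima on both sides as optimised at B3LYP-D3(BJ)/def2-SVP, comes to 10.1 kcal/mol at B3LYP-D3(BJ)/def2-SVP, 19.7 kcal/mol at B3LYP/6-31G(d), 12.8 kcal/mol at PBE0-D3(BJ)/def2-TZVP, 17.7 kcal/mol at ωB97X-D/6-311+G(d,p) and 19.3 kcal/mol at ωB97M-V/def2-TZVP. The geometry's own level serves as the reference for the shifts. Set against B3LYP-D3(BJ)/def2-SVP, B3LYP/6-31G(d)//B3LYP-D3(BJ)/def2-SVP raises the barrier, counted from the separated molecules, by 9.6 kcal/mol; both barriers are in electronic energy in the gas phase. Likewise, set against B3LYP-D3(BJ)/def2-SVP, PBE0-D3(BJ)/def2-TZVP//B3LYP-D3(BJ)/def2-SVP raises the barrier, counted from the separated molecules, by 2.7 kcal/mol; both barriers are in electronic energy in the gas phase. Also, set against B3LYP-D3(BJ)/def2-SVP, ωB97X-D/6-311+G(d,p)//B3LYP-D3(BJ)/def2-SVP raises the barrier, counted from the separated molecules, by 7.6 kcal/mol; both barriers are in electronic energy in the gas phase.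

Finally, look at where the step leads. The path ends with a -46.2 kcal/mol reaction energy at ωB97M-V/def2-TZVP//B3LYP-D3(BJ)/def2-SVP in the gas phase, in electronic energy, between the minima at the two ends of the path. The calculation also has a -42.1 kcal/mol reaction energy at B3LYP-D3(BJ)/def2-SVP in the gas phase, in electronic energy, between the minima at the two ends of the path. The same step shows a -49.6 kcal/mol reaction energy at ωB97M-V/def2-TZVP//B3LYP-D3(BJ)/def2-SVP in the gas phase, in electronic energy, between the separate, relaxed molecules of the two sides. The blind forecast of -38.0 kcal/mol for the reaction energy in electronic energy between the separate, relaxed molecules of the two sides at ωB97M-V/def2-TZVP//B3LYP-D3(BJ)/def2-SVP in the gas phase came out 11.6 kcal/mol too high.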